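`C[Si](C)(C)[C:5]1=[C:3](Cl)[CH2:7][N:6]=[N:8][CH2:2]1`

The trimethylsilyl group sits on C5 and the chlorine atom on C3, and these two carbons are joined by the ring's double bond. Next to them stand two methylene carbons: C2 is bonded to C5, and C7 is bonded to C3. Each methylene carbon is bonded in turn to one atom of the azo unit, C2 to N8 and C7 to N6, and N6 and N8 are joined by a double bond. The ring thus counts six atoms: C5, C3, C7, N6, N8 and C2. The reaction as drawn is `C[Si](C)(C)[C:5]1=[C:3](Cl)[CH2:7][N:6]=[N:8][CH2:2]1>>C[Si](C)(C)[C:5]([C:3](Cl)=[CH2:7])=[CH2:2].[N:6]#[N:8]`. As drawn, from left to right, this step is a retro-Diels-Alder loss of dinitrogen from a 3,6-dihydropyridazine to a diene.

The drawing shows what must change. Two bonds break: C7-N6 breaks and C2-N8 breaks. C7-C3 rises to a double bond and C5-C2 rises to a double bond, while C3-C5 drops to a single bond. N6 and N8 leave the ring as dinitrogen, drawn with a triple bond. The chlorine atom stays on C3 and the trimethylsilyl group stays on C5, so both substituents end up on the two inner carbons of the diene, with C2 and C7 as its methylene ends.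

The forecaster reasoned that a very stable small molecule and a conjugated diene would make the step strongly exothermic. It inferred that this release of energy should keep the barrier from being high. The forecaster judged that neither the chlorine nor the silyl group was bonded directly to a breaking bond, so it expected a single stage through one transition state. Some asymmetry should appear all the same. The forecaster argued that the chlorine on C3 would draw density from the region around C7 and would donate lone-pair density into the new double bond between C3 and C7. The silyl group on C5 was thought to be a weaker perturbation of the neighbouring C2-N8. The forecaster concluded that C7-N6 would change before C2-N8. Because the step should run strongly downhill, the transition state would resemble the reactant. The two carbon-nitrogen bonds should then be stretched only modestly, and the forecaster expected an early transition state.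

Turning to the calculation, energies are given in electronic energy at B3LYP-D3(BJ)/def2-SVP in the gas phase, unless something else is named, and a barrier is counted from the minimum at the reactant end of the path. The bond orders are of Wiberg's kind, in the IAO basis. Along the path, the quantities to watch are the lengths and bond orders of C7-N6 and C2-N8. 25% into the stretch of the path in which the bonds change, the electronic energy at B3LYP-D3(BJ)/def2-SVP in the gas phase stands at 10.5 kcal/mol above the minimum at the reactant end of the path; C7-N6 is 1.84 Å long (bond order 0.61), C2-N8 is 1.77 Å long (0.66).

How many stages does the path have? The blind forecast that the path would run in one stage holds: the path has a single stage. And where does the saddle point stand? The transition state lies at 29% of the stretch of the path in which the bonds change. Its height comes out in the calculation as a 10.8 kcal/mol barrier in electronic energy above the minimum at the reactant end of the path at B3LYP-D3(BJ)/def2-SVP in the gas phase. Beside it stands a 13.7 kcal/mol barrier in electronic energy above the minimum at the reactant end of the path at ωB97M-V/def2-TZVP//B3LYP-D3(BJ)/def2-SVP in the gas phase. On the height itself, the blind forecast of 25.0 kcal/mol for the barrier in electronic energy above the minimum at the reactant end of the path at B3LYP-D3(BJ)/def2-SVP in the gas phase lies 14.2 kcal/mol over the calculated value. The blind forecast that the transition state would be early does not hold: judged by how far the bond changes have come, the transition state is central.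

What of the two carbon-nitrogen bonds at this saddle point? C7-N6 and C2-N8 are about equally far along at the transition state. Over the whole stretch, C7-N6 is half changed at 34% of the stretch of the path in which the bonds change, and C2-N8 is half changed at 37% of that stretch. As for their sequence, the blind forecast that C7-N6 would change before C2-N8 along the path stays open: the calculation does not settle it.

The next place to look is the far side of the saddle point, where the same two bonds are the ones in question. 75% into the stretch of the path in which the bonds change, the electronic energy at B3LYP-D3(BJ)/def2-SVP in the gas phase stands at 10.1 kcal/mol below the minimum at the reactant end of the path; C7-N6 is 2.32 Å long (bond order 0.11), C2-N8 is 2.28 Å long (0.12).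

The point at 75% of that stretch is not the path's end: its energy stands 20.6 kcal/mol above the minimum at the product end of the path. The step has a reaction energy of -30.7 kcal/mol in electronic energy between the minima at the two ends of the path at B3LYP-D3(BJ)/def2-SVP in the gas phase.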